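`C[C:1]1(C)[C:2](=O)[O:9][C@@H:4]1C(F)(F)F`

Two methyl groups sit on C1 and a trifluoromethyl group sits on its ring neighbour C4 in the reaction `C[C:1]1(C)[C:2](=O)[O:9][C@@H:4]1C(F)(F)F>>C[C:1](C)=[C:2]=O.FC(F)(F)[CH:4]=[O:9]`. The step drawn here, read from left to right, is a [2+2] cycloreversion of a beta-lactone to a ketene and a carbonyl compound. The reactant `C[C:1]1(C)[C:2](=O)[O:9][C@@H:4]1C(F)(F)F` is a lactone with a four-membered ring that runs from C1 through C2 and O9 to C4 and back to C1. C1 is a quaternary carbon: it bears the two methyl groups and is bonded to C2 and C4 within the ring. C2 is the carbonyl carbon of the lactone, with a doubly bonded oxygen outside the ring and a single bond to the ring oxygen O9. C4 is the one stereocentre of the molecule; besides its ring bonds to O9 and C1, it bears a hydrogen and the trifluoromethyl group. O9 carries no substituent outside the ring. Two bonds of the ring break, C1-C4 and O9-C2, and these two share no atom. The other two ring bonds remain: C1-C2 rises to a double bond, and C4-O9 rises to a double bond. The products are the ketene `C[C:1](C)=[C:2]=O`, with its new double bond between C1 and C2, and the aldehyde `[O:9]=[CH:4]C(F)(F)F`, with O9 now the carbonyl oxygen on C4. In the ketene, C1 bears the two methyl groups and C2 bears its original oxygen; in the aldehyde, C4 bears the hydrogen and the trifluoromethyl group and is no longer a stereocentre. B3LYP-D3(BJ)/def2-SVP for energies, geometries and harmonic frequencies alike, an ideal gas at 298.15 K and 1 atm; in this class one molecule passes through the saddle point, and barriers count from the reactant at its lowest located minimum. From electronic to Gibbs free energy a barrier adds three changes: zero-point energy, thermal enthalpy, and entropy times minus the temperature. In electronic energy 58.7 kcal/mol, in free energy 54.9 kcal/mol: this reaction's correction comes to -3.8 kcal/mol. One molecule keeps its translation and nearly all its rotation: the entropy term alone comes to -1.1 kcal/mol. Over 166 counted reactions of the class: a median of -3.4 kcal/mol, -4.2 kcal/mol to -2.7 kcal/mol for four in five; here it lies inside that range. A margin of 0.8 kcal/mol around the electronic barrier less 3.4 kcal/mol took in at least four in five of these reactions: keep it for a further reaction. For this reaction the median correction gives 55.3 kcal/mol, the computed barrier 54.9 kcal/mol: a gap of 0.4 kcal/mol, inside the margin.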